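Let us put the step on the board: `C[C:7](=O)[C@@:2]1(C)[CH:9]=[CH:8][C:4](C)=[CH:1]1>>C[C:7](=O)[C@@H:9]1[C:2](C)=[CH:1][C:4](C)=[CH:8]1`. On the left, C2 is a ring carbon with two groups on it, a methyl group and an acetyl group, and the acetyl group is joined to C2 through its carbonyl carbon, C7. The ring has five carbons. Beside C2 stand C9 and C1, each with one hydrogen. C9 is double-bonded to C8, C1 is double-bonded to C4, and C4 carries the second ring methyl group.

On the right, C9 holds the acetyl group along with its hydrogen, and C2 keeps its methyl group. Reading the two sides against each other, C7-C9 forms and C7-C2 breaks in the same step. C2-C1 and C8-C4 each rise to a double bond, while C9-C8 and C4-C1 each drop to a single bond. The step drawn here, read from left to right, is a [1,5]-sigmatropic shift of an acyl group around a cyclopentadiene ring.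

The saddle point and the minima on both sides were optimised at B3LYP-D3(BJ)/def2-SVP, and every other level is a single point on those geometries. The level is B3LYP-D3(BJ)/def2-SVP in the gas phase and the energies are given in electronic energy, unless something else is named; a barrier is counted from the reactant at its lowest located minimum. How high is this saddle point at the level that located it, and what does each of the other levels give? How does each level then place the two sides of the step? And by how much does each barrier differ from the one at the geometry's own level?

We begin with the barriers. The barrier in electronic energy above the reactant at its lowest located minimum in the gas phase, always with the saddle point and the minima on both sides as optimised at B3LYP-D3(BJ)/def2-SVP, comes to 27.2 kcal/mol at B3LYP-D3(BJ)/def2-SVP, 27.0 kcal/mol at B3LYP/6-31G(d), 28.9 kcal/mol at M06-2X/6-311+G(d,p), 26.4 kcal/mol at PBE0-D3(BJ)/def2-SVP and 29.4 kcal/mol at ωB97X-D/def2-SVP.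

Now we turn to the two sides, `CC(=O)[C@@]1(C)C=CC(C)=C1` and `CC(=O)[C@H]1C=C(C)C=C1C`. The calculation arrives at a reaction energy in electronic energy between the separate, relaxed molecules of the two sides at B3LYP-D3(BJ)/def2-SVP in the gas phase that comes to -1.3 kcal/mol. Next comes a reaction energy in electronic energy between the separate, relaxed molecules of the two sides at B3LYP/6-31G(d)//B3LYP-D3(BJ)/def2-SVP in the gas phase that comes to -2.7 kcal/mol. Then we have a reaction energy in electronic energy between the separate, relaxed molecules of the two sides at M06-2X/6-311+G(d,p)//B3LYP-D3(BJ)/def2-SVP in the gas phase that comes to -0.1 kcal/mol. The board then gets a reaction energy in electronic energy between the separate, relaxed molecules of the two sides at PBE0-D3(BJ)/def2-SVP//B3LYP-D3(BJ)/def2-SVP in the gas phase that comes to -1.4 kcal/mol. We close this column with a reaction energy in electronic energy between the separate, relaxed molecules of the two sides at ωB97X-D/def2-SVP//B3LYP-D3(BJ)/def2-SVP in the gas phase that comes to -1.2 kcal/mol.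

Now we set each barrier against the one at the geometry's own level, taking the levels in the same order. To start, in electronic energy in the gas phase, the change from B3LYP-D3(BJ)/def2-SVP to B3LYP/6-31G(d)//B3LYP-D3(BJ)/def2-SVP moves the barrier, counted from the reactant at its lowest located minimum, by 0.2 kcal/mol, which counts as about the same. Next, in electronic energy in the gas phase, the change from B3LYP-D3(BJ)/def2-SVP to M06-2X/6-311+G(d,p)//B3LYP-D3(BJ)/def2-SVP raises the barrier, counted from the reactant at its lowest located minimum, by 1.8 kcal/mol. Then, in electronic energy in the gas phase, the change from B3LYP-D3(BJ)/def2-SVP to PBE0-D3(BJ)/def2-SVP//B3LYP-D3(BJ)/def2-SVP moves the barrier, counted from the reactant at its lowest located minimum, by 0.8 kcal/mol, which counts as about the same. Finally, in electronic energy in the gas phase, the change from B3LYP-D3(BJ)/def2-SVP to ωB97X-D/def2-SVP//B3LYP-D3(BJ)/def2-SVP raises the barrier, counted from the reactant at its lowest located minimum, by 2.2 kcal/mol.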